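Exam question: for the step `Clc1ccccc1C(=O)CC(c1c(OC[CH:1]=[CH2:8])[c:5]c(cc1)O[C@@H]1O[C@H](CO)[C@@H](O)[C@H](O)[C@H]1O)=O>>c1c([c:5]2[C@H:1]([CH2:8])COc2c(C(CC(c2c(Cl)cccc2)=O)=O)c1)O[C@H]1[C@H](O)[C@H]([C@H](O)[C@H](O1)CO)O`, which bonds change, what does the transition state look like, and how large is the barrier?

One bond has to form, C1-C5, and no bond breaks as drawn. C8-C1 turns into a single bond. In the reactant C5 is the ring carbon with the unpaired electron, and in the product C8, a terminal methylene, carries it. What happens here is a closure of a five-membered ring by an aryl radical onto an allyl group.

The ring carbon on one side of C5 bears the allyl ether oxygen, and the ring carbon on the other side bears the oxygen of the sugar. C1 carries a methylene group joined to that ether oxygen. A diketone chain ending in a chlorophenyl group stands on the aromatic ring as well.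

How long is the forming bond C1-C5 at the saddle, and what length does C8-C1 have there? The optimised transition state has C1-C5 of length 2.35 Å at the transition state, with C8-C1 measuring 1.34 Å at the saddle. Beside these stand C8-C1 measuring 1.32 Å at the reactant end, and then C1-C5 measuring 1.52 Å at the path's product end with a C8-C1 length of 1.48 Å at the product end of the path.

What does the step cost, and where does it finish? The energies and structures were computed with a neural network potential named OrbMol v2. For the energies, counting starts at the minimum on the reactant side, in gas-phase electronic energy. The step has a 2.8 kcal/mol barrier. Its balance is a -33.8 kcal/mol reaction energy, from one end of the path to the other. The path began from a single initial conformer. The potential was fitted to ωB97M-V with def2-TZVPD.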